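`C/[N+:9]([CH2-:4])=[CH:1]/C#N.C1CC1[CH:6]=[CH2:8]>>C[N:9]1[CH2:4][CH2:8][C@@H:6](C2CC2)[C@@H:1]1C#N`

`C/[N+:9]([CH2-:4])=[CH:1]/C#N.CC(=O)N[CH:6]=[CH2:8]>>CC(=O)N[C@H:6]1[C@H:1](C#N)[N:9](C)[CH2:4][CH2:8]1`

The two reactions shown share their class: either one, taken from left to right as drawn, is a 1,3-dipolar cycloaddition of an azomethine ylide to an alkene.

A single group separates the cyclopropyl member from the acetamido member: the group on C6 is a cyclopropyl ring in the cyclopropyl member and an acetamido group, bound through its nitrogen, in the acetamido member. On the left-hand side of each reaction stand two molecules. One is the azomethine ylide, with the three-atom chain C4, N9, C1: C4 is a methylene end with a formal negative charge, and N9 has the formal positive charge. The other is an alkene with one substituent, its terminal carbon C8 doubly bonded to C6. On the right-hand side stands one molecule, with a saturated five-membered ring of N9, C4, C8, C6 and C1. Two bonds form, C1-C6 and C4-C8, and they close this ring. C6-C8 drops to a single bond. The carbon-nitrogen double bond at C1 is drawn as a single bond on the right-hand side, and the two formal charges are gone. On both sides the changed group stands directly on C6, an atom whose bonds change: on an alkene carbon at the left, and on a ring carbon bonded to C1 and C8 at the right.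

Reaction energies are ranked with their signs, the more negative being the lower, and not ranked at 1.0 kcal/mol or less apart; neither the level nor the medium changes: each number is a reaction energy at B3LYP-D3(BJ)/def2-SVP in the gas phase; neither kind of energy has structures of its own: structures and harmonic frequencies are those of B3LYP-D3(BJ)/def2-SVP; either member's reaction energy is a difference between the separate, relaxed molecules of the two sides: right-hand side less left-hand side; each free energy is that of ideal gases at 1 atm and 298.15 K; where two molecules become one, the free motion of two is traded for vibration in one, and the entropy so lost puts the reaction energy in free energy above the electronic one.

The cyclopropyl member's reaction energy in electronic energy amounts to -57.1 kcal/mol, the acetamido member's to -54.2 kcal/mol, so that the cyclopropyl member lies 2.9 kcal/mol lower.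

The reaction energies in free energy are -38.0 kcal/mol (the cyclopropyl member) and -34.9 kcal/mol (the acetamido member); the difference comes to 3.1 kcal/mol, and the lower value belongs to the cyclopropyl member.

The difference, the acetamido member's reaction energy less the cyclopropyl member's, is itself a reaction energy: that of a formal exchange, the acetamido member's reaction run forwards and the cyclopropyl member's run backwards.

The step from electronic energy to free energy changes the reaction energy of the cyclopropyl member by +19.1 kcal/mol and that of the acetamido member by +19.3 kcal/mol; that takes the difference from +2.9 kcal/mol to +3.1 kcal/mol: a change of 0.2 kcal/mol.

For this class the count runs over 381 pairs, which draw on 354 reactions: by size, reaction energies shift by 18.6 kcal/mol in the median and differences change by 0.5 kcal/mol; eight in ten differences change by no more than 1.0 kcal/mol; ranking is possible in electronic energy for 298 pairs: in free energy the ranking comes out the same in 278, opposite in none, too close to call in 20; this pair is part of that count.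

If a further pair from the class is to be judged, the difference in electronic energy is kept as the estimate in free energy, with 1.0 kcal/mol either way covering eight cases out of ten; in 278 of the 298 ranked pairs the lower member stays the same; for a single reaction energy the median shift is 18.6 kcal/mol, two times the difference's 0.5 kcal/mol or more; the counts compare one setting with the other and give no verdict on the harmonic treatment.

The rule, applied to this pair, misses by 0.2 kcal/mol, within the 1.0 kcal/mol allowed; the cyclopropyl member stays the lower member, in electronic energy and in free energy.

How often such an estimate holds was counted on some computed cases of the class; for further cases it may hold less often.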